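The non-hydrogen atoms of the bonds to be made and broken carry their labels in `CN(C)[C:7](=[CH2:6])[CH:9](N)[CH2:2][NH2:8]>>CN(C)/[C:7]([CH3:6])=[CH:9]/N.[NH:8]=[CH2:2]`: C6-H8 forms, N8-H8 and C9-C2 break. A class here gathers steps in which the same bonds change; in this step a carbon-hydrogen bond forms, a carbon-carbon bond breaks, a hydrogen-nitrogen bond breaks, a carbon-carbon single bond becomes a double bond, a carbon-nitrogen single bond becomes a double bond and a carbon-carbon double bond becomes a single bond; its fellow members are steps that start from one molecule, from two public data sets, recomputed here. For the class it counts which bonds change and which of them share an atom, nothing else in the molecule; no member has more than 10 non-hydrogen atoms.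

The starting material `[CH2:6]=[C:7]([CH:9](N)[CH2:2][NH2:8])N(C)C` is an open chain with one double bond, between C7 and C6, and C6 is a bare methylene end. C7 bears a dimethylamino group and is joined to C9. C9 bears a primary amino group and one hydrogen, and its remaining link goes to C2. C2 is a methylene that carries N8, the nitrogen of a second primary amino group, and H8 is one of the two hydrogens on N8. At the saddle point the reacting atoms H8, N8, C2, C9, C7 and C6 form a ring of six atoms. Besides the three bonds named above, C2-N8 rises to a double bond, C9-C7 rises to a double bond and C7-C6 drops to a single bond. One molecule gives two. One product, `[CH2:2]=[NH:8]`, is methanimine, with two hydrogens on C2 and one on N8. The other, `[CH3:6]/[C:7](=[CH:9]\N)N(C)C`, is an enamine: C6 is now a methyl group on C7, and the new double bond joins C7, with its dimethylamino group, to C9, with its primary amino group and one hydrogen.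

The two barriers told here count from the minimum at the reactant end of the path; in this class one molecule passes through the saddle point; all at B3LYP-D3(BJ)/def2-SVP, geometries and harmonic frequencies too, as an ideal gas at 298.15 K and 1 atm. To reach a free energy of activation the electronic barrier is corrected for zero-point energy, for thermal enthalpy and, through minus the temperature times its change, for entropy. This step has an electronic barrier of 42.4 kcal/mol; in free energy it stands at 38.1 kcal/mol: a correction of -4.3 kcal/mol. 44 steps of the class are counted: their median correction is -4.2 kcal/mol, and four of five run from -5.0 kcal/mol to -2.7 kcal/mol; this step's correction lies inside that range. An estimate for a further step of the class: its electronic barrier with 4.2 kcal/mol taken off, give or take 1.5 kcal/mol; at least four counted steps in five bear that out. Checked on this step itself: 38.2 kcal/mol from the rule, 38.1 kcal/mol from the calculation, a distance of 0.1 kcal/mol, inside the margin. On the same geometries the more reliable ωB97M-V/def2-TZVP gives this step an electronic barrier of 49.4 kcal/mol.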